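`C[C:2]#[N+:7][CH2-:8].COC(=O)C[C:5](C)=[CH2:9]>>COC(=O)C[C@@:5]1(C)[CH2:8][N:7]=[C:2](C)[CH2:9]1`

`C[C:2]#[N+:7][CH2-:8].CCC(=O)[C:5](C)=[CH2:9]>>CCC(=O)[C@@:5]1(C)[CH2:8][N:7]=[C:2](C)[CH2:9]1`

The pair shown is made of two reactions of a single class: each time, from left to right as drawn, a 1,3-dipolar cycloaddition of a nitrile ylide to an alkene.

One change separates the two: the group on C5 is (methoxycarbonyl)methyl in the (methoxycarbonyl)methyl member and propanoyl in the propanoyl member. Left-hand side, both members: the nitrile ylide, with a triple bond from C2 to N7, a positive charge on N7 and a negative charge on the methylene carbon C8, and an alkene whose double bond C9-C5 has a bare methylene end at C9 and carries a methyl and the varied group at C5. Right-hand side: one neutral molecule with a five-membered ring, C5, C8, N7, C2, C9 in that order around it. Two bonds form, C2-C9 and C8-C5. C9-C5 drops to a single bond. The ylide's carbon-nitrogen triple bond is gone, a carbon-nitrogen double bond stands in the ring, and both formal charges are gone. The varied group sits directly on C5, an atom whose bonds change: an alkene carbon on the left, a ring carbon bonded to four carbons on the right. In the propanoyl member its carbonyl carbon is bonded to C5 itself; in the (methoxycarbonyl)methyl member a methylene stands between C5 and the ester carbonyl carbon.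

At neither level is a structure relaxed again: reactants and products stand as optimised at B3LYP-D3(BJ)/def2-SVP; neither the kind of energy nor the medium changes: each number is an electronic reaction energy in the gas phase; one definition serves both members: right-hand side less left-hand side, taken between the separate, relaxed molecules of the two sides; which member has the lower, that is the more negative, reaction energy is said only for differences above 1.0 kcal/mol.

The reaction energies at M06-2X/def2-TZVP are -75.9 kcal/mol (the (methoxycarbonyl)methyl member) and -72.1 kcal/mol (the propanoyl member); the (methoxycarbonyl)methyl member's reaction energy is the lower of the two, by 3.8 kcal/mol.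

The (methoxycarbonyl)methyl member's reaction energy at ωB97M-V/def2-TZVP amounts to -79.8 kcal/mol, the propanoyl member's to -76.4 kcal/mol; the two differ by 3.4 kcal/mol, with the (methoxycarbonyl)methyl member the lower.

The propanoyl member's reaction energy less the (methoxycarbonyl)methyl member's equals the energy of an exchange on paper, in which the propanoyl member's reaction runs forwards and the (methoxycarbonyl)methyl member's backwards.

The (methoxycarbonyl)methyl member's reaction energy shifts by -3.9 kcal/mol between M06-2X/def2-TZVP and ωB97M-V/def2-TZVP; the propanoyl member's shifts by -4.3 kcal/mol: the difference goes from +3.8 kcal/mol to +3.4 kcal/mol, a change of 0.4 kcal/mol.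

The count for this class covers 328 pairs built from 315 reactions: the median sizes are 3.7 kcal/mol for the shift of a reaction energy and 0.2 kcal/mol for the change of a difference; in eight pairs out of ten the change stays at 0.4 kcal/mol or less; a lower member is named at M06-2X/def2-TZVP in 211 pairs; at ωB97M-V/def2-TZVP that member stays lower in 201, gives way in none, and the call is too close in 10; this pair was itself counted for the class.

In the case of one more pair from this class, carry the difference at M06-2X/def2-TZVP over unchanged; eight times out of ten the difference at ωB97M-V/def2-TZVP lies within 0.4 kcal/mol of that; of the 211 ranked pairs the ranking survives in 201; one reaction energy alone shifts by 3.7 kcal/mol in the median, at least double the 0.2 kcal/mol of a difference; whether either level is right in itself, these counts do not say.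

This pair: a change of 0.4 kcal/mol in the difference, within the 0.4 kcal/mol that covers eight pairs in ten; the ranking is the same both times: the (methoxycarbonyl)methyl member lies lower at M06-2X/def2-TZVP and at ωB97M-V/def2-TZVP.

How often such an estimate holds was counted on some computed cases of the class; for further cases it may hold less often.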